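How high is the barrier in `c12n(CC3CCCC3)nc(CCCN/C(=N/[H])CCl)c2ccc[c:3]1[Cl:4].[O-:7][c:1]1ccccc1>>c1[c:3](c2n(nc(CCCN/C(CCl)=N/[H])c2cc1)CC1CCCC1)[O:7][c:1]1ccccc1.[Cl-:4]`, and what does its transition state look like?

On seeing these structures the forecaster thought that the ring around C3 had no nitro, cyano or carbonyl group to carry a negative charge.

Let us read the drawing together. In the substrate, the ring carbon C3 bears Cl4. In the phenoxide, O7 is bonded to C1 and carries the formal negative charge. In the product, O7 is bonded to both C1 and C3, and Cl4 stands alone as chloride. So C3-O7 forms and C3-Cl4 breaks.

The change drawn is an attack by an anionic nucleophile at a halogen-bearing aromatic carbon.

Now back to the forecaster. It argued that the fused ring would not make up for the missing group and that its substituted nitrogen would even donate some electron density. The forecaster judged that phenoxide would be a delocalised, weak nucleophile and that chloride would be only a moderate leaving group on an aryl carbon. It expected both to push the barrier up. It reasoned that in the gas phase the anion would bind to the amidine hydrogens. It expected part of that binding to be given up as the oxygen moved to C3. The forecaster thought the flexible propyl tether might return some of it.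

For the transition state, it expected a well-formed C3-O7 that would stay clearly longer than a normal aryl ether bond. It expected C3-Cl4 to be stretched noticeably beyond its usual length. The forecaster reasoned that no acceptor could hold the charge and that chloride would have to begin leaving as the oxygen arrived.

Now we can turn to the calculation.

OrbMol v2 (a neural network potential) supplied energies and geometries. The measure is gas-phase electronic energy, from the complex of both partners.

Take the height you asked about. For this step the calculation arrives at a barrier that comes to 16.8 kcal/mol. The blind guess of 31.0 kcal/mol for the barrier was 14.2 kcal/mol too high. Beside it, the step has a -35.5 kcal/mol reaction energy between the two end minima, the products staying together as one complex. Just one starting arrangement and conformer of the partners was followed.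

You also asked about the transition state, so let us take the two drawn bonds in turn. The bond that forms has C3-O7 of length 1.38 Å in the path's last minimum. Next to it stands C3-O7 measuring 1.79 Å at the saddle point. The forecast of 1.83 Å for C3-O7 turned out 0.04 Å too long.

Bond orders add a second view of the same structure. GFN2-xTB supplied charges and Wiberg bond orders. The optimised structure carries C3-O7 with a bond order of 0.47 in the transition state, beside C3-Cl4 with a bond order of 0.85. On the phenoxide side there is C1-O7 with a bond order of 1.19. Look at the two partners next: the phenoxide has given up electron density at the transition state, and the substrate has taken up electron density at the transition state.

What remains is the bond that breaks. The substrate shows C3-Cl4 at 1.73 Å at the reactant end of the path, and next to it stands C3-Cl4 measuring 1.82 Å in the transition structure. The forecast of 2.15 Å for C3-Cl4 lay 0.33 Å too long. The potential imitates ωB97M-V/def2-TZVPD. A shift fitted to DFT on like steps lowered the energy of the saddle point by three tenths of a kcal/mol.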